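I start with what is drawn. The reactant is `C[C:3](/[N:6]=[N:9]/N)=[CH:4]/N`. C3 carries a methyl group and is double-bonded to C4. C4 carries one hydrogen and an amino group. C3 is also bonded to N6. N6 is double-bonded to N9, and N9 carries an amino group of its own. The chain of reacting atoms runs C4, C3, N6, N9.

Now the product, `C[C:3]1=[N:6][N:9](N)[CH:4]1N`. C4 and N9 are joined there, so a ring has closed. C4-N9 forms. C3-C4 drops to a single bond. C3-N6 rises to a double bond. N6-N9 drops to a single bond. No atom leaves and no hydrogen moves. The methyl group and both amino groups stay where they were.

At the saddle point the reacting atoms form a ring of four atoms: C3, C4, N9, N6. I commit to that picture and move on.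

How high is the climb? And how does the number move when the level changes on the same set of optimised structures? I fix the convention before any energy: unless something else is named, an energy here is an electronic energy at B3LYP-D3(BJ)/def2-SVP in the gas phase, and a barrier is counted from the minimum at the reactant end of the path.

I take the geometry's own level as my reference point. For the climb the calculation gives a barrier of 49.4 kcal/mol in electronic energy above the minimum at the reactant end of the path at B3LYP-D3(BJ)/def2-SVP in the gas phase. For the other end of the path it gives a reaction energy of 29.2 kcal/mol in electronic energy between the minima at the two ends of the path at B3LYP-D3(BJ)/def2-SVP in the gas phase.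

Next I keep functional and basis set and leave off the dispersion term. The calculation then gives a barrier of 50.0 kcal/mol in electronic energy above the minimum at the reactant end of the path at B3LYP/def2-SVP//B3LYP-D3(BJ)/def2-SVP in the gas phase. Against my reference, going from B3LYP-D3(BJ)/def2-SVP to B3LYP/def2-SVP//B3LYP-D3(BJ)/def2-SVP, in electronic energy in the gas phase, moves the barrier, counted from the minimum at the reactant end of the path, by 0.6 kcal/mol, which counts as about the same. The ring closure itself comes out with a reaction energy of 29.5 kcal/mol in electronic energy between the minima at the two ends of the path at B3LYP/def2-SVP//B3LYP-D3(BJ)/def2-SVP in the gas phase.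

Then I change functional and basis set in one move. What does the barrier do now? The calculation gives a barrier of 49.3 kcal/mol in electronic energy above the minimum at the reactant end of the path at M06-2X/def2-TZVP//B3LYP-D3(BJ)/def2-SVP in the gas phase. The ring closure comes out with a reaction energy of 22.7 kcal/mol in electronic energy between the minima at the two ends of the path at M06-2X/def2-TZVP//B3LYP-D3(BJ)/def2-SVP in the gas phase. Back to the barrier and my reference: going from B3LYP-D3(BJ)/def2-SVP to M06-2X/def2-TZVP//B3LYP-D3(BJ)/def2-SVP, in electronic energy in the gas phase, moves the barrier, counted from the minimum at the reactant end of the path, by 0.1 kcal/mol, which counts as about the same.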